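What the forecaster could see: the drawn structures, the bonds that change, the level and the medium. What it could not see: any number from the calculation, neither a length nor an energy.

The step as drawn: `C/[CH:5]=[CH:6]\C[C@H:2](C)[C:9](=O)O>>C[C@H:5]([C:9](=O)O)[C@H:6]1C[C@@H:2]1C`.

Reading the left side, C2 carries a methyl group, the carboxyl carbon C9 and a methylene that links it to the alkene carbon C6. C6 is double-bonded to C5, and C5 carries a methyl group. On the right side, C2, that methylene and C6 make a three-membered ring. C2 keeps its methyl group, and C5 is now a saturated carbon holding its methyl group, C9 and C6. So two bonds form, C2-C6 and C9-C5, one breaks, C2-C9, and C6-C5 drops to a single bond. The carboxyl group has moved from C2 to C5, across the alkene.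

The forecaster pictured this as a concerted carbon migration across the allylic system, coupled to ring closure. It reasoned that three bonds would change at once and that no lone pair or strongly polarizing group would open a cheap stepwise route. The forecaster judged shifts of this type to be among the costliest concerted rearrangements. It expected the carboxyl group to ease the barrier somewhat by stabilizing the partly detached migrating carbon. For the geometry, the forecaster expected C2-C6 to be the further formed of the two new bonds at the transition state. It pictured C9 as a bridge between C2 and C5 and expected C9-C5 to stay long at that point. It concluded that an advanced ring closure and a migration still under way would give a central transition state.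

Now the calculation. Energies get one convention for these notes: barriers are counted from the minimum at the reactant end of the path; unless something else is named they are given in electronic energy, in the gas phase, at ωB97M-V/def2-TZVP//B3LYP-D3(BJ)/def2-SVP. The overall change carries a reaction energy in electronic energy between the minima at the two ends of the path at ωB97M-V/def2-TZVP//B3LYP-D3(BJ)/def2-SVP in the gas phase that comes to 5.4 kcal/mol. To reach the saddle point the molecule has to cross a barrier in electronic energy above the minimum at the reactant end of the path at ωB97M-V/def2-TZVP//B3LYP-D3(BJ)/def2-SVP in the gas phase that comes to 89.1 kcal/mol. The blind forecast of 48.0 kcal/mol for the barrier in electronic energy above the minimum at the reactant end of the path at ωB97M-V/def2-TZVP//B3LYP-D3(BJ)/def2-SVP in the gas phase lies 41.1 kcal/mol under the calculated value.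

On to the saddle point itself. The reacting atoms C2, C6, C5 and C9 form a ring of four atoms at the transition state. The optimised structure has a single imaginary frequency of 968i cm-1, and along the path the bonds change in one stage.

Take the ring bond: the saddle point has a C2-C6 distance of 1.92 Å at the transition state. The forecast of 2.05 Å for C2-C6 is 0.13 Å longer than the calculated value and counts as a hit. Further on stands a C2-C6 distance of 1.51 Å at the product end of the path.

The other new bond: the calculation places a C9-C5 distance of 1.74 Å at the transition state in the same structure. The forecast of 2.25 Å for C9-C5 is 0.51 Å longer than the calculated value. Next comes a C9-C5 distance of 1.52 Å at the product end of the path.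

C2-C9 is the bond that breaks: the path opens with a C2-C9 distance of 1.52 Å at the reactant end of the path, and the saddle point has a C2-C9 distance of 1.87 Å at the transition state.

How far has each bond come? A note for myself on the next numbers: by bond order is meant the Wiberg bond order in the IAO basis, by charge the IAO charge, at B3LYP-D3(BJ)/def2-SVP. The saddle point carries a bond order of 0.30 for C2-C6 at the transition state, a bond order of 0.63 for C9-C5 and a bond order of 0.55 for C2-C9. The old double bond has a bond order of 1.15 for C6-C5. On the alkene carbons, the charges run from -0.15 e on C6 at the reactant end of the path to 0.08 e on C6 at the transition state, and from -0.13 e on C5 at the reactant end of the path to -0.19 e on C5 at the transition state.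

C2-C6 has covered 30% of the way to its product bond order, and C9-C5 has covered 66% of the way to its product bond order. C2-C9 has covered 42% of the way to its product bond order. At the transition state, C9-C5 is further along than C2-C6. The blind forecast that C2-C6 would be the further formed of the two new bonds does not hold. On average the three forming and breaking bonds stand at 46% of their change in bond order at the transition state, with a synchronicity of 0.79 at the transition state. The blind forecast that the transition state would be central holds: the saddle point is central.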